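`COC(=O)[C@@:2]12C[C@@H](OC(C)=O)[C@@H:3]([CH:1]=[CH:8]1)[O:4][C:6]2=O`

Which bonds have to be broken and which made, among C1, C2, C3, C6, C8 and O4, in `COC(=O)[C@@:2]12C[C@@H](OC(C)=O)[C@@H:3]([CH:1]=[CH:8]1)[O:4][C:6]2=O>>COC(=O)[C:2]1=[CH:8][CH:1]=[CH:3][C@H](OC(C)=O)C1.O=[C:6]=[O:4]`?

As drawn, from left to right, this step is a retro-Diels-Alder loss of carbon dioxide from the bicyclic adduct of a 2-pyrone and an alkene.

Two bonds break: C2-C6 and C3-O4. No bond joins two atoms that are unbonded in the reactant. What the product side has in their place are bonds of higher drawn order between atoms that are already neighbours.

Which are those? C2-C8 rises to a double bond. C1-C3 rises to a double bond. O4-C6 rises to a double bond. C8-C1, the double bond of the reactant, drops to a single bond.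

What is the molecule on the left? It is a single bicyclic lactone with C2 and C3 as bridgeheads. Three bridges join them: C6 with O4, C8 with C1, and a methylene on C2 bonded to a carbon that bears an acetoxy group and is itself bonded to C3.

What stands on the right? There are two molecules. One is `COC(=O)C1=CC=C[C@H](OC(C)=O)C1`, a cyclohexadiene with a six-membered carbon ring. The other is carbon dioxide, in which C6 carries O4 and the carbonyl oxygen of the lactone.

What sits on the reacting carbons? C2 carries the methyl ester group and no hydrogen. C3, C1 and C8 each carry one hydrogen.

In this class one molecule becomes two; both reaction energies are taken between the separate, relaxed molecules of the two sides, the reactant side's energy being taken off the product side's; a single level serves throughout, B3LYP-D3(BJ)/def2-SVP in the gas phase, for geometries and harmonic frequencies too. This step's reaction energy is -8.8 kcal/mol in electronic energy and -11.9 kcal/mol with zero-point energy: a correction of -3.1 kcal/mol. Zero-point energy is what vibrations hold even at absolute zero; where one molecule splits, some of its vibrations turn into translation and rotation of the two parts, which takes from the product side's zero-point energy. Taking every class together, over 8,144 computed steps in which one molecule becomes two, none larger than 24 non-hydrogen atoms, the corrections have their median at -3.8 kcal/mol; -5.0 kcal/mol to -2.4 kcal/mol holds four in five; so a step of no known class is estimated by its electronic reaction energy less 3.8 kcal/mol, with 1.4 kcal/mol as the margin. In this class by itself 384 steps are counted: a median correction of -3.6 kcal/mol, with four in five from -3.8 kcal/mol to -3.1 kcal/mol; this step's own correction lies at the upper end of that range. On a further step of the class the estimate of the reaction energy with zero-point energy is its electronic reaction energy less 3.6 kcal/mol, give or take 0.5 kcal/mol, that range's farthest reach from its median; both margins are on the correction between the two kinds of energy, neither on the level's own error. On this step the coarser rule gives -12.6 kcal/mol against -11.9 kcal/mol computed: 0.7 kcal/mol apart, inside the coarser rule's margin of 1.4 kcal/mol. By the class's rule the estimate is -8.8 kcal/mol less 3.6 kcal/mol, or -12.4 kcal/mol: a gap of 0.5 kcal/mol to the computed -11.9 kcal/mol, inside that rule's margin of 0.5 kcal/mol; of the two the class's rule lands nearer.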